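What has to happen to the bonds in `C[C:5]1=[C:9](C)[C@@H:7](C)[C:8]1=O>>C[C:5](/[C:9](C)=[CH:7]/C)=[C:8]=O`, and how high is the barrier for it?

Take the bonds one at a time, starting with the one that is broken. C8-C7 breaks: it is the ring bond between the carbonyl carbon C8 and C7, the ring carbon that carries a methyl group and a hydrogen. The step joins no pair of atoms that were apart. Three bonds between atoms already joined have to change order. C8-C5 rises to a double bond. C9-C7 rises to a double bond. C5-C9 drops to a single bond.

Now walk around the reactant. It is a cyclobutenone, a ring of four carbon atoms, which run C5, C9, C7, C8 and close through the bond from C8 back to C5. C5 and C9 share the ring's double bond, and each carries a methyl group. C8 carries the oxygen of the carbonyl group.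

Now read the product in the same way. With C8-C7 gone the ring is open, and the four carbons form a chain: C8, C5, C9, C7. C8 has two double bonds, one to oxygen and one to C5, and that end of the chain is a ketene. The other end of the chain is the double bond C9-C7, and the single bond C5-C9 links the two ends. C7 is a stereocentre in the reactant and a doubly bonded carbon in the product. Every methyl group stays on its carbon, the hydrogen stays on C7, and the oxygen stays on C8. One molecule goes in and one comes out, and the two are isomers. The whole change lies in the bonds among these four carbons.

Each number in a solvent rests on single points at the gas-phase geometries, in electronic energy at B3LYP-D3(BJ)/def2-SVP, and is set against the gas phase; the barrier is counted from the minimum at the reactant end of the path; up to 0.5 kcal/mol counts as about the same. For this ring opening, the calculation finds a barrier of 27.7 kcal/mol in the gas phase. Acetonitrile raises the barrier by 1.5 kcal/mol in the conductor-like model and raises it by 1.8 kcal/mol in SMD. Toluene raises the barrier by 0.8 kcal/mol in the conductor-like model and raises it by 1.3 kcal/mol in SMD. In the conductor-like model the barrier comes out 0.7 kcal/mol higher in acetonitrile than in toluene. By charge is meant the IAO charge. The labelled atoms are the ring carbons C5, C9, C7 and C8 of the reactant as drawn, and the bonds that change at them are C8-C7, C8-C5, C9-C7 and C5-C9. At the transition state the labelled atoms bear 0.14 e more charge, signs aside, than at the reactant end of the path. Take 100 steps computed alike whose labelled atoms bear over 0.10 e more charge, signs aside, at the transition state: acetonitrile in the conductor-like model lowers the barrier in 64 of them, leaves it about the same in 20 and raises it in 16; this step is among the 16 with the higher barrier; in SMD acetonitrile raises this step's barrier.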